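One reaction lay before the forecaster: `C[C@@H](C[CH2:6][OH:3])[O:7][CH3:9]>>[CH4:9].C[C@@H](C[CH:6]=[O:3])[OH:7]`. The forecaster reasoned that the hard part should be the methyl carbon C9 taking up H6.

What has to change? In `[CH3:9][O:7][C@@H](C)C[CH2:6][OH:3]` the oxygen O7 joins the methyl carbon C9 to a secondary carbon, and C6 at the chain end bears H6 and the hydroxyl group made of O3 and H3. C9-H6 and O7-H3 form, while C6-H6, O3-H3 and C9-O7 break. C6-O3 rises to a double bond. The products are `[CH4:9]` and `C[C@H]([OH:7])C[CH:6]=[O:3]`. The reacting atoms C6, H6, C9, O7, H3 and O3 form a ring of six atoms at the transition state.

How hard should this step be? The forecaster reasoned that a saturated methyl carbon attached to an ether oxygen has no low-lying empty orbital. It argued that C9 could accept a hydrogen only by stretching C9-O7 toward heterolysis. That stretching was expected to cost a great deal before any stabilization arrived. The forecaster thought that the developing carbonyl at C6 and the proton relay to O7 should help only somewhat. The forecaster concluded that the step should be very hard, in the range of concerted fragmentations that form an alkane from saturated precursors.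

What should the transition state look like? The forecaster expected C9-O7 to be largely broken there. It reasoned that the methyl carbon must approach a planar, cation-like state before H6 could bind. The forecaster expected O3-H3 to be only moderately stretched. It reasoned that proton transfer between oxygens should lag slightly and be easy. The forecaster concluded that a far-advanced cleavage set against a modest proton shift should make the transition state central overall.

How high is the barrier? What follows is electronic energy at ωB97M-V/def2-TZVP on geometries from B3LYP-D3(BJ)/def2-SVP in the gas phase wherever nothing else is named, with each barrier counted from the minimum at the reactant end of the path. The two ends of the path are separated by a -2.8 kcal/mol reaction energy in electronic energy between the minima at the two ends of the path at ωB97M-V/def2-TZVP//B3LYP-D3(BJ)/def2-SVP in the gas phase. For the climb itself the calculation gives a 95.2 kcal/mol barrier in electronic energy above the minimum at the reactant end of the path at ωB97M-V/def2-TZVP//B3LYP-D3(BJ)/def2-SVP in the gas phase. The blind forecast of 78.0 kcal/mol for the barrier in electronic energy above the minimum at the reactant end of the path at ωB97M-V/def2-TZVP//B3LYP-D3(BJ)/def2-SVP in the gas phase was 17.2 kcal/mol too low.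

How stretched is the bond between O3 and its proton? The optimised structures have O3-H3 at 0.97 Å at the reactant end of the path and O3-H3 at 1.01 Å at the transition state. The forecast of 1.22 Å for O3-H3 was 0.21 Å too long.

And the carbon-oxygen bond at the methyl group? Computed geometry sets C9-O7 at 1.41 Å at the reactant end of the path beside C9-O7 at 2.18 Å at the transition state. The forecast of 2.10 Å for C9-O7 was 0.08 Å too short, which counts as a hit.

Where do the two travelling hydrogens stand? The saddle point has C6-H6 at 1.23 Å, C9-H6 at 1.50 Å and O7-H3 at 1.66 Å. For scale, the path offers C6-H6 at 1.11 Å at the reactant end of the path and C9-H6 at 1.10 Å at the product end of the path.

How far has each bond come? By bond order is meant the Wiberg bond order in the IAO basis, by charge the IAO charge, at B3LYP-D3(BJ)/def2-SVP. Of the bonds that break, the saddle point shows a C6-H6 bond order of 0.61 at the transition state, an O3-H3 bond order of 0.70 and a C9-O7 bond order of 0.42. Of the bonds that form, it shows a C9-H6 bond order of 0.33 and an O7-H3 bond order of 0.16. The carbonyl in the making has a C6-O3 bond order of 1.11.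

Take the bond from the methyl group to O7: C9-O7 has covered 57% of the way to its product bond order. For the two carbon-hydrogen bonds, C6-H6 has covered 35% of the way to its product bond order, and C9-H6 has covered 34% of the way to its product bond order. For the two oxygen-hydrogen bonds, O3-H3 has covered 14% of the way to its product bond order, and O7-H3 has covered 13% of the way to its product bond order. On the sequence, along the path C9-O7 changes before O3-H3, and along the path O7-H3 and O3-H3 change together. The path has a single stage, with a synchronicity of 0.72 at the transition state. The several forming and breaking bonds have made 31% of their change in bond order on average at the transition state. The blind forecast that the transition state would be central does not hold: this is an early transition state.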